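`COC(=O)[C:5](C#N)=[N+:2]=[N-:7].CC(=O)O[CH:9]=[CH2:6]`

Two bonds have to be made in this step: C5-C9 forms and N7-C6 forms. No bond is broken outright. The diazo compound `COC(=O)[C:5](C#N)=[N+:2]=[N-:7]` carries at C5 a methyl ester group and a cyano group, and C5 is joined through N2 to the terminal nitrogen N7. Its partner is the vinyl ester `CC(=O)O[CH:9]=[CH2:6]`, in which C9 bears the acetoxy group and C6 is the methylene end. As drawn, C9-C6 drops to a single bond, and C5-N2 drops to a single bond as well. The product `COC(=O)[C@:5]1(C#N)[N:2]=[N:7][CH2:6][C@@H:9]1OC(C)=O` holds a ring of five atoms, with a nitrogen-nitrogen double bond between N2 and N7. At the saddle point the reacting atoms C5, N2, N7, C6 and C9 likewise lie in a ring of five atoms, with the carbonyl group of the methyl ester s-cis to the C5-N2 bond.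

How high is this saddle point, and against what is the height counted? How does the answer depend on the method that evaluates the energy once the geometries are fixed? A convention has to be set down for these questions to have a meaning: unless something else is named, an energy here is an electronic energy at ωB97M-V/def2-TZVP on geometries from B3LYP-D3(BJ)/def2-SVP in the gas phase, and a barrier is counted from the separated molecules.

On that convention the computed result is a 20.2 kcal/mol barrier in electronic energy above the separated molecules at ωB97M-V/def2-TZVP//B3LYP-D3(BJ)/def2-SVP in the gas phase. This is one value among several for the same stationary points. In the comparison of methods, keeping the structures of the saddle point and of the minima on both sides as B3LYP-D3(BJ)/def2-SVP gave them, the barrier in electronic energy above the separated molecules in the gas phase is 14.0 kcal/mol at B3LYP-D3(BJ)/def2-SVP, 17.4 kcal/mol at PBE0-D3(BJ)/def2-TZVP, 23.2 kcal/mol at ωB97X-D/def2-TZVP and 20.2 kcal/mol at ωB97M-V/def2-TZVP. Each value is a correct statement about the same structures, and a quoted barrier is complete only with its method attached. The differences can be referred to the method that supplied the geometries. For the first of the alternative functionals, set against B3LYP-D3(BJ)/def2-SVP, PBE0-D3(BJ)/def2-TZVP//B3LYP-D3(BJ)/def2-SVP raises the barrier, counted from the separated molecules, by 3.4 kcal/mol, both in electronic energy in the gas phase. For the range-separated alternative, set against B3LYP-D3(BJ)/def2-SVP, ωB97X-D/def2-TZVP//B3LYP-D3(BJ)/def2-SVP raises the barrier, counted from the separated molecules, by 9.2 kcal/mol, both in electronic energy in the gas phase.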